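Two bonds carry this step, one forming at palladium and one breaking at boron. Here they are in the drawing: `[Pd+:6]([c:2]1c(C)c(C(OCC)=O)c(s1)NC(=O)C[C@@H]1C(=O)N/C(=N/[H])S1)(<-[P:5](C)(C)C)<-[OH:4][B-:3](O)(O)[c:1]1ccc(cc1)F>>[Pd:6]([c:1]1ccc(F)cc1)(<-[OH:4][B:3](O)O)([c:2]1c(C)c(C(OCC)=O)c(s1)NC(C[C@H]1S/C(=N\[H])NC1=O)=O)<-[P:5](C)(C)C`

The drawing shows a transmetalation from boron to palladium. You will walk through it at three points, reading the structure first and the computed values after. Structures and energies are those of OrbMol v2, which is a neural network potential. What sits on palladium? Pd6 holds a thiophene ring through C2, and that ring bears a methyl group, an ethyl ester and an amide chain ending in a second ring with sulfur and nitrogen. P5 belongs to trimethylphosphine. O4 is a hydroxy oxygen that gives its electrons to Pd6 while staying on B3. And on boron? B3 carries three oxygens and a fluorophenyl ring through C1, and it bears the negative charge. Which group moves? C1 leaves B3 for Pd6.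

The drawing leaves you some questions. Where does the fluorophenyl ring stand before it travels? At the start C1 is bound to B3 and already reaches the fourth site on Pd6. How does the new bond develop? In the form it leaves Pd6-C1 is 2.31 Å, at the saddle point 2.13 Å, in the form it reaches 2.04 Å. In the form it leaves the angle Pd6-C1-B3 is 85°, at the transition state 77°. Which groups face each other at the saddle point? At the transition state C1 stands opposite P5, and O4 opposite C2.

Now turn to boron. How far has the old bond gone at the top of the path? C1-B3 is 1.65 Å in the form it leaves and 2.02 Å at the saddle. What happens to the three oxygens left behind? The sum of the three oxygen-boron-oxygen angles at B3 goes from 328° in the form it leaves to 343° in the transition structure and to 360° in the form it reaches. In the form it leaves B3-O4 is 1.57 Å, at the transition state 1.49 Å, in the form it reaches 1.40 Å. Meanwhile, on the palladium side of that oxygen, Pd6-O4 runs from 2.10 Å in the form it leaves to 2.13 Å in the transition state.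

The potential was fitted to ωB97M-V with def2-TZVPD. With the shapes in hand, what does the passage cost? Energies are gas-phase electronic energy, counted from the starting form. The path takes a climb of 11.6 kcal/mol to the saddle point. The path was traced from a single initial conformer. The step ends 6.9 kcal/mol below its start, which leaves a barrier of 18.5 kcal/mol for the way back. No further arrangement of the groups round palladium was computed.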